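In `C[CH:4]=[O:3].C/[CH:2]=[C:5](\C)N>>C[C@H:4]1[O:3][C@@H:2](C)[C@:5]1(C)N`, the carbonyl carbon C4 bears a methyl group and a hydrogen, the alkene carbon C5 bears a methyl group and an amino group, and the alkene carbon C2 bears a methyl group and a hydrogen. The class of this step gathers steps that start from two molecules, drawn from a public data set and recomputed alike, in each of which, as here, a carbon-carbon bond forms, a carbon-oxygen bond forms, a carbon-carbon double bond becomes a single bond and a carbon-oxygen double bond becomes a single bond. Membership goes by the changing bonds and by which of them share an atom, not by what else the molecules bear; the largest member has 10 non-hydrogen atoms. One reactant is acetaldehyde, with its carbonyl oxygen O3 doubly bonded to C4. The other is an enamine, in which the amino nitrogen is attached directly to C5 of the double bond C5-C2. The new bond C5-C4 forms between the amino-bearing alkene carbon and the carbonyl carbon. The new bond C2-O3 forms between the other alkene carbon and the carbonyl oxygen. C5-C2 drops to a single bond, and C4-O3 drops to a single bond. At the saddle point, the reacting atoms form a ring of four atoms. The product is an oxetane in which O3 is bonded to C2 and C4. C5 now bears the methyl group, the amino group, C2 and C4, and it has no hydrogen. C2 and C4 each now bear a methyl group, a hydrogen, O3 and C5, and all three ring carbons are drawn with a defined configuration. Barriers from the separated molecules, in electronic energy, in the gas phase, on geometries optimised at B3LYP-D3(BJ)/def2-SVP. -1.8 kcal/mol: by so much this step's barrier moves from M06-2X/def2-TZVP, 59.2 kcal/mol, to ωB97M-V/def2-TZVP, 57.4 kcal/mol. Among the 193 steps of its class computed alike the median move is -1.5 kcal/mol; between -2.3 kcal/mol and -0.9 kcal/mol lie eight of ten: this step lies inside that span. For a next step of this class computed alike, add the class's median to its barrier at M06-2X/def2-TZVP and allow 0.8 kcal/mol either way for the barrier at ωB97M-V/def2-TZVP: the sum lay that near in eight of ten or more of the steps counted. Taken as it is, this step's barrier at M06-2X/def2-TZVP misses the one at ωB97M-V/def2-TZVP by 1.8 kcal/mol; with the median added the sum reads 57.7 kcal/mol and misses by 0.3 kcal/mol: within the allowance. This step is itself among the 193 steps counted.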